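The question is which bonds change in `N#Cc1ccc([C@@:4]23[CH:11]=[CH:2][C@@H:7]([CH:5]=[CH:9]2)[CH2:3][CH2:10]3)cc1>>N#Cc1ccc(-[c:4]2[cH:11][cH:2][cH:7][cH:5][cH:9]2)cc1.[CH2:3]=[CH2:10]`, and what barrier the calculation gives for that change. C4 is a quaternary bridgehead carbon and carries a phenyl ring with a cyano group para to it; C7, the opposite bridgehead, carries one hydrogen. Next to these bridgeheads stand the two methylene carbons, C10 on C4 and C3 on C7, each with two hydrogens. As drawn, from left to right, this step is a retro-Diels-Alder loss of an alkene from a bicyclooctadiene to an arene. In the reactant three bridges join C4 to C7, and any two of them close a six-membered ring. One bridge runs through C11 and C2 with C11-C2 drawn double, another through C9 and C5 with C5-C9 drawn double, and the third is the saturated pair C10 and C3. The cyanophenyl group stands on one bridgehead alone, so the two bonds to the methylene carbons differ as drawn: C4-C10 ends at a quaternary carbon, C7-C3 at a carbon bearing hydrogen. Two bonds break, C4-C10 and C7-C3. C3-C10 rises to a double bond, and the two methylene carbons leave as ethene. What is new in the other product is a benzene ring of C4, C11, C2, C7, C5 and C9, with C4-C11, C4-C9, C2-C7 and C7-C5 gaining double-bond character and C11-C2 and C5-C9 now ring bonds of that benzene; in it C4 bears the cyanophenyl group and C7 its hydrogen. Counted from the reactant at its lowest located minimum: electronic energies, gas phase, geometries from B3LYP-D3(BJ)/def2-SVP throughout. From M06-2X/def2-TZVP to ωB97M-V/def2-TZVP this step's barrier goes from 30.7 kcal/mol to 34.0 kcal/mol: by +3.3 kcal/mol. The 124 steps of its class computed alike show +3.2 kcal/mol in the median for that change, eight of ten between +2.9 kcal/mol and +3.5 kcal/mol: this step lies inside that span. Take the barrier at M06-2X/def2-TZVP of a next step computed alike and add the median of its class; the barrier at ωB97M-V/def2-TZVP should lie within 0.3 kcal/mol of that: eight of ten or more of the counted steps lay inside. This step's own barriers, 30.7 kcal/mol at M06-2X/def2-TZVP and 34.0 kcal/mol at ωB97M-V/def2-TZVP, differ by 3.3 kcal/mol; once the median is added the distance is 0.1 kcal/mol (the sum: 33.9 kcal/mol): within the allowance. This step is one of the 124 steps counted.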